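`C[c:7]1[n:9][cH:4][cH:10][n:3][n:8]1.O=C[CH:6]=[CH2:5]`

A methyl group sits on C7 of the six-membered ring and a formyl group on C6 of the alkene in `C[c:7]1[n:9][cH:4][cH:10][n:3][n:8]1.O=C[CH:6]=[CH2:5]>>C[C@:7]12[N:9]=[CH:4][C@H:10]([N:3]=[N:8]1)[C@@H:6](C=O)[CH2:5]2`. The step drawn here, read from left to right, is a Diels-Alder reaction of an azine with an alkene. The azine ring holds three carbons and three nitrogens: C7 stands between N8 and N9, N3 between N8 and C10, and C4 between C10 and N9. C4 and C10 each carry a hydrogen, and C7 carries none. The alkene is a three-carbon aldehyde, with C5 as its methylene end and C6 bearing one hydrogen beside the formyl group. The product side holds one bicyclic molecule with C7 and C10 as bridgeheads. Two bonds form, C7-C5 and C10-C6, and no bond breaks. N8-N3 and N9-C4 rise to double bonds. C7-N8, C7-N9, N3-C10 and C4-C10 drop to single bonds, as does C5-C6. In the product, C7 holds the methyl group, N8, N9 and C5, while C10 holds its hydrogen, N3, C4 and C6. C6 keeps the formyl group and its hydrogen, and C5 keeps two hydrogens. Each reaction energy is taken between the separate, relaxed molecules of the two sides; the energies are electronic, in the gas phase; the two levels differ in how the energy is computed, not in the structures: the geometries are those of B3LYP-D3(BJ)/def2-SVP. At B3LYP-D3(BJ)/def2-SVP this step's reaction energy is -11.8 kcal/mol; at ωB97M-V/def2-TZVP it is -15.9 kcal/mol; that is a shift of -4.1 kcal/mol. For this class (586 counted steps), the same change of level shifts the reaction energy by -3.8 kcal/mol in the median, by -5.1 kcal/mol to -2.7 kcal/mol in eight of ten; this step is among those counted and lies inside that span. On a further step of the class, its reaction energy at B3LYP-D3(BJ)/def2-SVP less 3.8 kcal/mol stands for the one at ωB97M-V/def2-TZVP, give or take 1.3 kcal/mol, that span's farthest reach from its median; that margin is on the change of level alone. On this step: -11.8 kcal/mol less 3.8 kcal/mol gives -15.6 kcal/mol, against -15.9 kcal/mol at ωB97M-V/def2-TZVP; the difference, 0.3 kcal/mol, is inside the margin.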